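The ring in which the bonds change has five atoms at the saddle point, and I read them off this reaction as drawn: `CC(=O)[C:8]#[N+:5][O-:4].COC(=O)C[C:1]#[C:6]C>>COC(=O)C[c:1]1[c:8](C(C)=O)[n:5][o:4][c:6]1C`. Going round it, the atoms are C8, N5, O4, C6 and C1. C8, N5 and O4 belong to `CC(=O)[C:8]#[N+:5][O-:4]`, where C8 carries the acetyl group and the positively charged N5 is bonded to both C8 and the negatively charged O4. C1 and C6 belong to `C[C:6]#[C:1]CC(=O)OC` and are joined by a triple bond. C1 carries the methylene that leads to the ester group, and C6 carries a methyl group. Two bonds form: C8-C1 and O4-C6.

As drawn, from left to right, this step is a 1,3-dipolar cycloaddition of a nitrile oxide to an alkyne.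

The saddle point and the minima on both sides were optimised at B3LYP-D3(BJ)/def2-SVP. The same structures then went through single points at B3LYP-D3(BJ)/6-31G(d) and M06-2X/6-31G(d). As someone who plans a synthesis around a quoted barrier, I have two plain questions. What happens to the number for this saddle point when only the basis set is swapped? And what happens when functional and basis set are both swapped?

Here the level is B3LYP-D3(BJ)/def2-SVP in the gas phase, energies are told in electronic energy and a barrier is measured from the separated molecules, save where something else is named. Take the basis set swap alone: from B3LYP-D3(BJ)/def2-SVP to B3LYP-D3(BJ)/6-31G(d)//B3LYP-D3(BJ)/def2-SVP the barrier, counted from the separated molecules, falls by 1.7 kcal/mol; both barriers are in electronic energy in the gas phase. With both swapped, from B3LYP-D3(BJ)/def2-SVP to M06-2X/6-31G(d)//B3LYP-D3(BJ)/def2-SVP the barrier, counted from the separated molecules, rises by 3.5 kcal/mol; both barriers are in electronic energy in the gas phase.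

That leaves the heights themselves, the figures a chemist quotes. The saddle point carries a barrier of 5.6 kcal/mol at B3LYP-D3(BJ)/def2-SVP in the gas phase, in electronic energy, above the separated molecules. With the basis set swapped, the same structures come out with a barrier of 3.9 kcal/mol at B3LYP-D3(BJ)/6-31G(d)//B3LYP-D3(BJ)/def2-SVP in the gas phase, in electronic energy, above the separated molecules. The remaining single point has a barrier of 9.1 kcal/mol at M06-2X/6-31G(d)//B3LYP-D3(BJ)/def2-SVP in the gas phase, in electronic energy, above the separated molecules.

Now the product side. The product `COC(=O)C[c:1]1[c:8](C(C)=O)[n:5][o:4][c:6]1C` has the acetyl group on C8, the methylene with the ester group on C1 and the methyl group on C6, and C8-C1 and O4-C6 stand as new bonds. How much energy lies between the two sides of the drawing? The step comes out with a -87.0 kcal/mol reaction energy at B3LYP-D3(BJ)/def2-SVP in the gas phase, in electronic energy, between the separate, relaxed molecules of the two sides. With the basis set swapped, it has a -90.4 kcal/mol reaction energy at B3LYP-D3(BJ)/6-31G(d)//B3LYP-D3(BJ)/def2-SVP in the gas phase, in electronic energy, between the separate, relaxed molecules of the two sides. With both swapped, the figure is a -94.9 kcal/mol reaction energy at M06-2X/6-31G(d)//B3LYP-D3(BJ)/def2-SVP in the gas phase, in electronic energy, between the separate, relaxed molecules of the two sides. Outside that comparison, ωB97M-V/def2-TZVP, which benchmarks usually find more accurate, gives this step a reaction energy of -91.1 kcal/mol on the same geometries. ωB97M-V/def2-TZVP also gives this step a barrier of 10.7 kcal/mol, though it may overshoot there.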